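`C/[N+:5]([CH2-:4])=[CH:1]\[C:7](C)=O.C[C:9](CC#N)=[CH2:8]`

Two bonds have to be made on this board, C1-C9 and C4-C8, in `C/[N+:5]([CH2-:4])=[CH:1]\[C:7](C)=O.C[C:9](CC#N)=[CH2:8]>>C[N:5]1[CH2:4][CH2:8][C@:9](C)(CC#N)[C@H:1]1[C:7](C)=O`. The drawing marks no bond as broken outright, and C9-C8 and C1-N5 each drop to a single bond. As drawn, from left to right, this step is a 1,3-dipolar cycloaddition of an azomethine ylide to an alkene.

Let us read the structures slowly. The azomethine ylide `C/[N+:5]([CH2-:4])=[CH:1]\[C:7](C)=O` carries the formal positive charge on N5 and the formal negative charge on the methylene end C4. N5 also bears a methyl group, and C1 bears one hydrogen and the acetyl group, joined through C7. The alkene `C[C:9](CC#N)=[CH2:8]` has C8 as its methylene end, while C9 holds a methyl group and a cyanomethyl group. So C4 is to meet C8, and C1 is to meet C9. The product `C[N:5]1[CH2:4][CH2:8][C@:9](C)(CC#N)[C@H:1]1[C:7](C)=O` has lost both formal charges. It holds a five-membered ring. C9 ends up with four carbon neighbours: C8, C1, the methyl group and the cyanomethyl group. C7 stays outside the new ring, and so does the cyanomethyl group on C9. The cyano group and the carbonyl group at C7 are drawn alike on both sides.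

Three matters are open on this board: where the transition state lies, how high the barrier stands, and how far the forming bonds have come there. Our terms come first. The level is B3LYP-D3(BJ)/def2-SVP in the gas phase, the energies are given in electronic energy and a barrier is counted from the complex of the two partners, unless something else is named. Bond orders are Wiberg bond orders in the IAO basis and charges are IAO charges.

Where does the transition state lie? The transition state comes at 40% of the stretch of the path in which the bonds change. In the calculation we put our eyes on C1 and C9, then on C4 and C8, at that spot: once 40% of the stretch of the path in which the bonds change lies behind, the electronic energy at B3LYP-D3(BJ)/def2-SVP in the gas phase has come to 9.8 kcal/mol above the complex of the two partners; C1-C9 measures 2.60 Å (bond order 0.22), C4-C8 measures 2.16 Å (0.40).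

How high is the barrier? The calculation gives a barrier of 9.8 kcal/mol at B3LYP-D3(BJ)/def2-SVP in the gas phase, in electronic energy, above the complex of the two partners. Right beside it stands a barrier of 12.7 kcal/mol at ωB97M-V/def2-TZVP//B3LYP-D3(BJ)/def2-SVP in the gas phase, in electronic energy, above the complex of the two partners.

How far have the two forming bonds come at the transition state? Early or late is judged here by the bond orders: on average the two forming bonds have come 32% of their way at the transition state (early under 40%, late over 60%), which makes it early; the place on the way, in per cent of the stretch, is a second measure. The path runs in one stage. For the carbonyl group on C1 this transition state is s-cis, and for the methyl group on C9 it is endo.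

We turn to C1-C9 and C4-C8 on the other side of the transition state: once 98% of the stretch of the path in which the bonds change lies behind, the electronic energy at B3LYP-D3(BJ)/def2-SVP in the gas phase has come to 25.3 kcal/mol below the complex of the two partners; C1-C9 measures 1.78 Å (bond order 0.82), C4-C8 measures 1.56 Å (0.97).

The path goes on beyond the point at 98% of that stretch: the energy there is still 8.0 kcal/mol above the minimum at the product end of the path. For the step as a whole we have a -33.3 kcal/mol reaction energy at B3LYP-D3(BJ)/def2-SVP in the gas phase, in electronic energy, between the minima at the two ends of the path. For steps of this kind the more reliable ωB97M-V/def2-TZVP puts the reaction energy about 9 kcal/mol lower than B3LYP-D3(BJ)/def2-SVP does, which would make it about -42 kcal/mol for this step.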